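At the reactant end of the path the two molecules are intact. One of them, `Cc1cccc[n:1]1`, is a six-membered ring of five carbons and one nitrogen. Its nitrogen is N1, and the ring carbon next to N1 carries a methyl group. The other, `C[CH:7](C)[Cl:9]`, has C7 at its centre, bonded to two methyl groups, one hydrogen and Cl9. The step as drawn runs `Cc1cccc[n:1]1.C[CH:7](C)[Cl:9]>>Cc1cccc[n+:1]1[CH:7](C)C.[Cl-:9]`.

The step drawn here, read from left to right, is a Menshutkin-type alkylation of an azine at nitrogen by an alkyl halide.

Comparing the two sides shows two bonds that change: N1-C7 forms and C7-Cl9 breaks. C7 is the one atom that belongs to both. On the left, N1 is bonded to two ring atoms; on the right it has three bonded neighbours, the two ring atoms and C7. C7 has four neighbours on both sides, with N1 in the place of Cl9. Cl9 has one bonded neighbour on the left and none on the right. The left side carries no formal charge. On the right, N1 bears a formal positive charge in `Cc1cccc[n+:1]1[CH:7](C)C`, and the chlorine stands alone as `[Cl-]` with a formal negative charge. The ring, its methyl group and the two methyl groups on C7 keep their connections.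

What the drawing leaves open is the course of these two changes along the path. For that path, the level is B3LYP-D3(BJ)/ma-def2-SVP (with p functions on hydrogen) in a conductor-like polarizable continuum model of acetonitrile and the energies are given in electronic energy, unless something else is named; a barrier is counted from the complex of the two partners; the geometries were optimised in that medium too. Bond orders are Wiberg bond orders in the IAO basis and charges are IAO charges.

Where does the transition state lie? The transition state lies at 41% of the stretch of the path in which the bonds change. N1, C7 and Cl9 are the atoms to look at there: 41% into the stretch of the path in which the bonds change, the electronic energy at B3LYP-D3(BJ)/ma-def2-SVP (with p functions on hydrogen) in a conductor-like polarizable continuum model of acetonitrile stands at 17.4 kcal/mol above the complex of the two partners; N1-C7 is 2.40 Å long (bond order 0.22), C7-Cl9 is 2.51 Å long (0.35).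

How high does the path reach? The calculation arrives at a barrier in electronic energy above the complex of the two partners at B3LYP-D3(BJ)/ma-def2-SVP (with p functions on hydrogen) in a conductor-like polarizable continuum model of acetonitrile that comes to 17.4 kcal/mol. Right beside it stands a barrier in electronic energy above the complex of the two partners at ωB97M-V/def2-TZVP//B3LYP-D3(BJ)/ma-def2-SVP (with p functions on hydrogen) in a conductor-like polarizable continuum model of acetonitrile that comes to 25.3 kcal/mol.

How far have the two changing bonds moved at this saddle point? The two forming and breaking bonds have made 42% of their change in bond order at the transition state, on average: by that measure (under 40% early, over 60% late) it is central; where it lies on the way, in per cent of the stretch, is another measure. Which of N1-C7 and C7-Cl9 has come further at that point? At the transition state, N1-C7 is less advanced than C7-Cl9.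

Do the two bonds change together or one after the other? Along the path C7-Cl9 changes before N1-C7. How far along does each bond reach the midpoint of its change? C7-Cl9 reaches half of its change at 34% of the stretch of the path in which the bonds change, and N1-C7 reaches half of its change at 63% of that stretch. The path has a single stage.

Then N1-C7 and C7-Cl9 come into view once more: 97% into the stretch of the path in which the bonds change, the electronic energy at B3LYP-D3(BJ)/ma-def2-SVP (with p functions on hydrogen) in a conductor-like polarizable continuum model of acetonitrile stands at 6.3 kcal/mol below the complex of the two partners; N1-C7 is 1.71 Å long (bond order 0.80), C7-Cl9 is 3.14 Å long (0.02).

The point at 97% of that stretch is not the path's end: its energy stands 13.9 kcal/mol above the minimum at the product end of the path. The step comes with a reaction energy in electronic energy between the minima at the two ends of the path at B3LYP-D3(BJ)/ma-def2-SVP (with p functions on hydrogen) in a conductor-like polarizable continuum model of acetonitrile that comes to -20.2 kcal/mol. B3LYP-D3(BJ)/ma-def2-SVP puts this step's reaction energy too low: on the same geometries ωB97M-V/def2-TZVP gives -12.8 kcal/mol.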